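How far has each of the three forming and breaking bonds come at the saddle point when a molecule expels dihydrogen from two atoms that stand three bonds apart? The reactant `C/[C:6](=[C:7](/C)[CH2:8]O)[NH2:1]` carries an amino group on C6, a double bond between C6 and C7, and on C7 a hydroxymethyl group whose carbon is C8. Each of C6 and C7 also bears a methyl group. The products are `[H]/[N:1]=[C:6](C)/[C:7](C)=[CH:8]/O` and `[H][H]`. Reading the two drawings side by side gives the list of changes. N1-H1 breaks and C8-H8 breaks. H1-H8 forms. In the chain between them, C6-N1 rises to a double bond, C6-C7 drops to a single bond, and C8-C7 rises to a double bond. The reacting atoms N1, C6, C7, C8, H8 and H1 close a ring of six atoms at the transition state. The two hydrogens leave different neighbours, one a nitrogen and one a carbon that bears a hydroxyl group. Which of the two gives up its hydrogen to a greater degree, and how close have the two hydrogens come to each other? The geometry of the saddle point shows H1-H8 at 1.21 Å and C8-H8 at 1.72 Å and N1-H1 at 1.20 Å at the transition state. Lengths of different kinds of bond are awkward to set against each other, and bond orders serve here; bond orders are Wiberg bond orders in the IAO basis and charges are IAO charges, at B3LYP-D3(BJ)/def2-SVP on the data set's geometries. On the two breaking bonds, the bond order of C8-H8 at the transition state, 0.36, is smaller than that of N1-H1, 0.59. Expressed as shares of the whole change, C8-H8 has made 61% of its change in bond order at the transition state, and N1-H1 has made 36% of its change in bond order. For the new bond, H1-H8 has made 33% of its change in bond order. The comparison of the two bonds to H8 is then direct: at the transition state, C8-H8 is further along than H1-H8. What character do the two hydrogens have as they meet? The calculation gives H8 with a charge of -0.20 e at the transition state and H1 with a charge of 0.15 e. The chain of heavy atoms stands between its two drawn forms, with C6-N1 with a bond order of 1.46, C6-C7 with a bond order of 1.27 and C8-C7 with a bond order of 1.39. Does the saddle point look like the reactant or like the products? Over the bonds that form and break, on average the three forming and breaking bonds stand at 43% of their change in bond order at the transition state, and this is a central transition state. The remaining questions concern energy, and for these barriers are counted from the reactant as the data set optimised it on its own; unless something else is named they are given in electronic energy, in the gas phase, at B3LYP-D3/TZVP. The energies are the RGD1 data set's own, at B3LYP-D3/TZVP; the set assigned the saddle point to this reaction with a trained classifier and reports no path followed from it at a DFT level; bond orders and charges are ours, at B3LYP-D3(BJ)/def2-SVP on the data set's geometries. How high is the climb? The calculation gives a barrier of 78.1 kcal/mol in electronic energy at B3LYP-D3/TZVP in the gas phase (above the reactant as the data set optimised it on its own). For the two sides set against each other it gives a reaction energy of 23.3 kcal/mol in electronic energy at B3LYP-D3/TZVP in the gas phase (between the molecules of the two sides, each as the data set optimised it on its own). For the addition of dihydrogen back to the product, the calculation gives a 54.8 kcal/mol reverse barrier in electronic energy at B3LYP-D3/TZVP in the gas phase (above the separate products, each as the data set optimised it on its own).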